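Which groups sit on the reacting atoms of `c1(ccccc1)[C@@H]1C[C@]2(N(C)C)C[N:2](C[C@H]1[C@H](C2)c1ccccc1)CCCN1CCCCC1.[CH3:8][Cl:3]>>CN(C)[C@]12C[C@H](c3ccccc3)[C@H](C[N@+:2](CCCN3CCCCC3)([CH3:8])C1)[C@H](c1ccccc1)C2.[Cl-:3]`? In the substrate, N2 is a ring nitrogen bonded to three carbons: two ring methylene carbons and the first carbon of a propyl chain that ends in a piperidine ring. One of those methylene carbons is joined to the ring carbon bearing the dimethylamino group. The other is joined to a ring carbon flanked by two phenyl-bearing carbons. In the chloromethane, C8 carries three hydrogens and Cl3.

Which bonds change? N2-C8 forms and C8-Cl3 breaks. In the products N2 carries a positive formal charge and four carbons, and Cl3 stands as chloride. The step is a halide displacement at carbon by a tertiary amine.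

What should one expect from these structures? The forecaster judged N2 a good nucleophile. It reasoned that the lone pair of N2 would attack C8 from the back in a collinear displacement of Cl3. It expected the phenyl-bearing carbons to add only a small penalty. The forecaster reasoned that two neutral molecules forming an ion pair would have to pay for the growing charge separation. It expected the large polarisable framework to help more than the surrounding groups would hurt, and it thought long-range attractions should lower the value somewhat. The forecaster pictured C8-Cl3 strongly stretched at the transition state. It expected N2-C8 to be clearly formed there.

How long are the two bonds at the saddle point? The saddle point shows N2-C8 at 1.95 Å and C8-Cl3 at 2.33 Å in the transition structure. For comparison, the reactant has C8-Cl3 measuring 1.79 Å at the reactant end, and the product has N2-C8 measuring 1.50 Å in the path's last minimum. The blind guess of 2.00 Å for N2-C8 at the saddle point came out 0.05 Å too long. On the breaking bond, the guess of 2.40 Å for C8-Cl3 was 0.07 Å too long.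

And the electrons at this saddle point? GFN2-xTB yielded charges and Wiberg bond orders. The computed structure shows N2-C8 with a bond order of 0.43 in the transition state and C8-Cl3 with a bond order of 0.49. The substrate has given up charge at the saddle point, and the chloromethane has taken up charge at the saddle point.

What is the barrier? The source of both energies and geometries is the neural network potential OrbMol v2. Counting starts at the separated molecules, in gas-phase electronic energy, except where stated. For this step the calculation arrives at a barrier of 23.6 kcal/mol. The blind forecast of 20.0 kcal/mol for the barrier was 3.6 kcal/mol too low. One starting conformer lies behind the barrier. The potential was trained to match ωB97M-V with def2-TZVPD.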